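Start with what is drawn. The reactant `C/[CH:7]=[CH:4]/[CH2:8][CH2:6]/[CH:1]=[CH:2]/C(N)=O` is an open chain with two double bonds, C7-C4 and C1-C2, joined through the two methylene carbons C8 and C6. C7 carries a methyl group and C2 carries the primary amide group. In the product `C[C@@H:7]([CH:4]=[CH2:8])[C@@H:2](C(N)=O)[CH:1]=[CH2:6]` these two substituted carbons are joined to each other. C7-C2 forms and C8-C6 breaks. C7-C4 drops to a single bond and C4-C8 rises to a double bond. C1-C2 drops to a single bond and C6-C1 rises to a double bond. The reacting atoms form a ring of six atoms at the transition state, in a chair shape.

The forecaster reasoned that the amide group on C2 would steady the partial radical character at the bonding ends and so bring the barrier down somewhat. It reasoned that the methyl group would help a little in the same direction. The product was expected to be the less stable side, since two internal alkenes, one conjugated with the amide carbonyl, would be exchanged for two terminal, unconjugated ones. The forecaster argued that this energy cost should push the barrier back up and largely cancel the help from the amide group. The barrier should then lie near that of the unsubstituted rearrangement.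

Before any number, the convention: energies are given in electronic energy at ωB97M-V/def2-TZVP//B3LYP-D3(BJ)/def2-SVP in the gas phase, unless something else is named, and a barrier is counted from the reactant at its lowest located minimum. For the climb to the saddle point the calculation finds a barrier of 38.4 kcal/mol in electronic energy above the reactant at its lowest located minimum at ωB97M-V/def2-TZVP//B3LYP-D3(BJ)/def2-SVP in the gas phase. On this height, the blind forecast of 34.0 kcal/mol for the barrier in electronic energy above the reactant at its lowest located minimum at ωB97M-V/def2-TZVP//B3LYP-D3(BJ)/def2-SVP in the gas phase was 4.4 kcal/mol too low. Between the two sides it finds a reaction energy in electronic energy between the separate, relaxed molecules of the two sides at ωB97M-V/def2-TZVP//B3LYP-D3(BJ)/def2-SVP in the gas phase that comes to 3.6 kcal/mol. The blind forecast of 7.0 kcal/mol for the reaction energy in electronic energy between the separate, relaxed molecules of the two sides at ωB97M-V/def2-TZVP//B3LYP-D3(BJ)/def2-SVP in the gas phase was 3.4 kcal/mol too high.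

The same saddle point carries other numbers as well: keeping the structures of the saddle point and of the minima on both sides as B3LYP-D3(BJ)/def2-SVP gave them, the barrier in electronic energy above the reactant at its lowest located minimum in the gas phase is 32.1 kcal/mol at B3LYP-D3(BJ)/def2-SVP, 34.7 kcal/mol at PBE0-D3(BJ)/def2-SVP, 34.6 kcal/mol at PBE0-D3(BJ)/def2-TZVP and 38.4 kcal/mol at ωB97M-V/def2-TZVP. Set against the level of the geometries, in electronic energy in the gas phase, the change from B3LYP-D3(BJ)/def2-SVP to PBE0-D3(BJ)/def2-SVP//B3LYP-D3(BJ)/def2-SVP raises the barrier, counted from the reactant at its lowest located minimum, by 2.7 kcal/mol. With the other basis set, in electronic energy in the gas phase, the change from B3LYP-D3(BJ)/def2-SVP to PBE0-D3(BJ)/def2-TZVP//B3LYP-D3(BJ)/def2-SVP raises the barrier, counted from the reactant at its lowest located minimum, by 2.5 kcal/mol.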